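What sits on the atoms that have to react? The reaction as drawn is `CC(=O)[CH:1]=[N+:4]=[N-:5].c1coc(C[C:7]#[CH:3])n1>>CC(=O)[C@@H:1]1[N:4]=[N:5][C:7](Cc2ncco2)=[CH:3]1`. C1, the diazo carbon, bears one hydrogen and an acetyl group, and it is joined to N4, which is joined to the terminal N5. In the alkyne, C3 is the end carbon and bears one hydrogen. C7 bears a methylene group, which is attached to an oxazole ring at the ring carbon between oxygen and nitrogen.

What has to change? Two new bonds are drawn: C1-C3 forms, and N5-C7 forms. C1-N4 drops to a single bond. C3-C7 is triple in the alkyne and drawn double in the product. The product holds a ring of five atoms, C1, N4, N5, C7 and C3, and C1 keeps its acetyl group and its hydrogen. The step drawn here, read from left to right, is a 1,3-dipolar cycloaddition of a diazo compound to an alkyne.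

Where do the numbers come from? The saddle point and the minima on both sides were optimised at B3LYP-D3(BJ)/def2-SVP. At the saddle point the reacting atoms form a ring of five atoms, and the acetyl group is s-trans. Every other level here is a single point on those geometries. Two questions stay open. How high is the barrier at each level? And how far does each level stand from the level of the geometries?

Here the level is B3LYP-D3(BJ)/def2-SVP in the gas phase, energies are told in electronic energy and a barrier is measured from the separated molecules, save where something else is named. What does the climb cost to begin with? The calculation arrives at a barrier of 11.4 kcal/mol at B3LYP-D3(BJ)/def2-SVP in the gas phase, in electronic energy, above the separated molecules. What does a second level say? On those geometries the answer is a barrier of 15.6 kcal/mol at M06-2X/6-311+G(d,p)//B3LYP-D3(BJ)/def2-SVP in the gas phase, in electronic energy, above the separated molecules. And a third? Next comes a barrier of 10.6 kcal/mol at PBE0-D3(BJ)/def2-SVP//B3LYP-D3(BJ)/def2-SVP in the gas phase, in electronic energy, above the separated molecules.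

What of the step as a whole? The calculation has a reaction energy of -50.1 kcal/mol at B3LYP-D3(BJ)/def2-SVP in the gas phase, in electronic energy, between the separate, relaxed molecules of the two sides. The second level brings a reaction energy of -49.5 kcal/mol at M06-2X/6-311+G(d,p)//B3LYP-D3(BJ)/def2-SVP in the gas phase, in electronic energy, between the separate, relaxed molecules of the two sides. The third brings a reaction energy of -58.7 kcal/mol at PBE0-D3(BJ)/def2-SVP//B3LYP-D3(BJ)/def2-SVP in the gas phase, in electronic energy, between the separate, relaxed molecules of the two sides.

One question is left: by how much does each barrier differ from the one at the level of the geometries? Set against B3LYP-D3(BJ)/def2-SVP, M06-2X/6-311+G(d,p)//B3LYP-D3(BJ)/def2-SVP raises the barrier, counted from the separated molecules, by 4.2 kcal/mol; both barriers are in electronic energy in the gas phase. For the third level, set against B3LYP-D3(BJ)/def2-SVP, PBE0-D3(BJ)/def2-SVP//B3LYP-D3(BJ)/def2-SVP moves the barrier, counted from the separated molecules, by 0.8 kcal/mol: the two values count as about the same; both barriers are in electronic energy in the gas phase.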